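What sits on the atoms that have to react? The reaction as drawn is `CC(=O)[CH:7]=[N+:8]=[N-:1].COC(OC)[C:3]#[C:4]C>>COC(OC)[C:3]1=[C:4](C)[N:1]=[N:8][C@H:7]1C(C)=O`. C7 of the diazo unit carries a hydrogen and an acetyl group, and its neighbour N8 is joined to the terminal N1. On the triple bond, C3 bears the dimethyl acetal and C4 bears a methyl group. The step drawn here, read from left to right, is a 1,3-dipolar cycloaddition of a diazo compound to an alkyne. C7-C3 and N1-C4 are the two bonds that form, C3-C4 goes from a triple to a double bond, and C7-N8 drops to a single bond. The product holds a ring of five atoms.

How high should the barrier be, judged from these groups alone? The forecaster reasoned that the acetyl group would draw electron density from C7 and make that carbon a poorer nucleophile. It reasoned that neither the methyl group nor the acetal would be a strong acceptor, and that the alkyne would behave as essentially unactivated. The forecaster concluded that this poor electronic match should push the barrier upward. And the energy of the whole step? The forecaster expected the new bonds to outweigh what the alkyne and the diazo unit give up. It reasoned that lost conjugation between the acetyl group and C7 would trim that gain.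

Before any barrier can be quoted, its terms need naming: energies are given in electronic energy at ωB97M-V/def2-TZVP//B3LYP-D3(BJ)/def2-SVP in the gas phase and a barrier is counted from the separated molecules, unless something else is named. How high, then, is the saddle point? The calculation finds a barrier of 16.2 kcal/mol at ωB97M-V/def2-TZVP//B3LYP-D3(BJ)/def2-SVP in the gas phase, in electronic energy, above the separated molecules. The blind forecast of 20.0 kcal/mol for the barrier in electronic energy above the separated molecules at ωB97M-V/def2-TZVP//B3LYP-D3(BJ)/def2-SVP in the gas phase turned out 3.8 kcal/mol too high.

What happens if the count starts at the complex that the two partners form? The same saddle point then carries a barrier of 23.0 kcal/mol at ωB97M-V/def2-TZVP//B3LYP-D3(BJ)/def2-SVP in the gas phase, in electronic energy, above the complex of the two partners. How far apart do the two zeros lie at the level of the geometries? Counted from the complex of the two partners the barrier in electronic energy at B3LYP-D3(BJ)/def2-SVP in the gas phase is 10.4 kcal/mol higher than counted from the separated molecules. The depth of the complex is no sharp number here: in a double-zeta basis close partners borrow each other's basis functions, and that lowers both the complex and the transition state by a few kcal/mol against the separated molecules.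

What does a change of level do to the same structures? With the saddle point and the minima on both sides kept as optimised at B3LYP-D3(BJ)/def2-SVP, the barrier in electronic energy above the separated molecules in the gas phase comes to 11.3 kcal/mol at B3LYP-D3(BJ)/def2-SVP, 15.3 kcal/mol at M06-2X/6-311+G(d,p), 19.5 kcal/mol at ωB97X-D/def2-TZVP and 16.2 kcal/mol at ωB97M-V/def2-TZVP. How large is each shift against the level of the geometries? With B3LYP-D3(BJ)/def2-SVP as the reference, M06-2X/6-311+G(d,p)//B3LYP-D3(BJ)/def2-SVP gives a barrier, counted from the separated molecules, that is 4.0 kcal/mol higher, in electronic energy in the gas phase. Likewise, with B3LYP-D3(BJ)/def2-SVP as the reference, ωB97X-D/def2-TZVP//B3LYP-D3(BJ)/def2-SVP gives a barrier, counted from the separated molecules, that is 8.2 kcal/mol higher, in electronic energy in the gas phase.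

Then the medium: how does a surrounding continuum change the count? The barrier, counted from the separated molecules, rises by 4.3 kcal/mol on the way from the gas phase into a conductor-like polarizable continuum model of acetonitrile, at B3LYP-D3(BJ)/def2-SVP, in electronic energy. In the second model of that solvent, the barrier, counted from the separated molecules, rises by 4.2 kcal/mol on the way from the gas phase into the SMD (solvation model based on density) continuum model of acetonitrile, at B3LYP-D3(BJ)/def2-SVP, in electronic energy. The other solvent comes next. The barrier, counted from the separated molecules, rises by 2.3 kcal/mol on the way from the gas phase into a conductor-like polarizable continuum model of toluene, at B3LYP-D3(BJ)/def2-SVP, in electronic energy. For its remaining model, the barrier, counted from the separated molecules, rises by 2.7 kcal/mol on the way from the gas phase into the SMD (solvation model based on density) continuum model of toluene, at B3LYP-D3(BJ)/def2-SVP, in electronic energy.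

Where does the step lead? The path ends with a -46.4 kcal/mol reaction energy at ωB97M-V/def2-TZVP//B3LYP-D3(BJ)/def2-SVP in the gas phase, in electronic energy, between the minima at the two ends of the path. The geometry's own level shows a -40.8 kcal/mol reaction energy at B3LYP-D3(BJ)/def2-SVP in the gas phase, in electronic energy, between the minima at the two ends of the path. The step carries a -53.1 kcal/mol reaction energy at ωB97M-V/def2-TZVP//B3LYP-D3(BJ)/def2-SVP in the gas phase, in electronic energy, between the separate, relaxed molecules of the two sides. The blind forecast of -38.0 kcal/mol for the reaction energy in electronic energy between the separate, relaxed molecules of the two sides at ωB97M-V/def2-TZVP//B3LYP-D3(BJ)/def2-SVP in the gas phase turned out 15.1 kcal/mol too high.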